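`CC(C)(C)[N+:3](=[CH2:4])[O-:8].CO[C:1]#[CH:5]`

You have two bonds to make here, C4-C5 and O8-C1, and this is the reaction as drawn: `CC(C)(C)[N+:3](=[CH2:4])[O-:8].CO[C:1]#[CH:5]>>CO[C:1]1=[CH:5][CH2:4][N:3](C(C)(C)C)[O:8]1`. As drawn, from left to right, this step is a 1,3-dipolar cycloaddition of a nitrone to an alkyne.

What stands on the left? The nitrone is `CC(C)(C)[N+:3](=[CH2:4])[O-:8]`. Its C4 is a methylene end, joined to N3 by a double bond; N3 bears a tert-butyl group and the formal positive charge, and O8 carries the formal negative charge. The alkyne is `CO[C:1]#[CH:5]`, with a triple bond between C1 and C5. A methoxy group sits on C1, and a hydrogen sits on C5.

Which end of the alkyne meets which end of the nitrone? C5, the carbon with the hydrogen, binds C4, and C1, the carbon with the methoxy group, binds O8.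

And on the right? The product `CO[C:1]1=[CH:5][CH2:4][N:3](C(C)(C)C)[O:8]1` is a single molecule with a ring of five atoms. That ring runs from O8 through C1, C5, C4 and N3 back to O8. C4-N3 drops to a single bond, and C5-C1 drops to a double bond. Does any bond break outright? None does in the drawing. Both formal charges are gone from N3 and O8.

In this class two molecules become one; each reaction energy is the difference between the separate, relaxed molecules of the two sides: what the product side has, less what the reactant side has; geometries, harmonic frequencies and energies are all computed at B3LYP-D3(BJ)/def2-SVP in the gas phase. A correction of +3.9 kcal/mol leads from this step's reaction energy of -57.7 kcal/mol in electronic energy to -53.8 kcal/mol with zero-point energy. Every vibration keeps some energy even at absolute zero, its zero-point energy; where two molecules join, part of their translation and rotation turns into new vibrations, which add to the product side's zero-point energy. Taking every class together, over 22,029 computed steps in which two molecules become one, none larger than 28 non-hydrogen atoms, +4.5 kcal/mol is the median correction, and from +3.4 kcal/mol to +5.6 kcal/mol lie four in five; without a class to go by, the estimate is the electronic reaction energy plus 4.5 kcal/mol, give or take 1.1 kcal/mol. That count is mostly of cycloadditions, though, and a whole class of any kind can lie outside its margin. Within the class, over 424 counted steps, the correction has its median at +3.9 kcal/mol; +3.3 kcal/mol to +4.3 kcal/mol holds four of five; this step lies inside that range. The reaction energy with zero-point energy of a further step of this class is estimated by its electronic reaction energy plus 3.9 kcal/mol, the margin being 0.6 kcal/mol, as far as that range reaches from the median; what the margin covers is the correction's spread, not the error of a reaction energy. For this step the count of molecules alone leads to -53.2 kcal/mol, the calculation to -53.8 kcal/mol: a gap of 0.6 kcal/mol, inside the count's margin of 1.1 kcal/mol. With the class's median, -57.7 kcal/mol plus 3.9 kcal/mol, the estimate for this step, -53.8 kcal/mol, meets the computed value to the tenth; on this step the class's rule is the closer of the two.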